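Notes to self, starting with the groups at the reacting atoms as drawn: `C[C:4]#[N+:1][CH2-:9].C[C:7]#[C:5]c1ccccc1Cl>>C[C:4]1=[N:1][CH2:9][C:5](c2ccccc2Cl)=[C:7]1C`. The step drawn here, read from left to right, is a 1,3-dipolar cycloaddition of a nitrile ylide to an alkyne.

In the ylide, a methyl group sits on C4, and a triple bond joins C4 to N1, which bears the formal plus charge. On the far side of N1 is C9, a methylene end with the formal minus charge. In the alkyne, C7 bears a methyl group and C5 bears the aryl ring, a phenyl with chlorine on the ring carbon next to the one attached to C5.

Two bonds form. C4-C7 forms between the two methyl-bearing carbons, and C9-C5 forms between the methylene end and the aryl-bearing carbon.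

The product has a new five-membered ring made of C4, N1, C9, C5 and C7. In it, C4 bears a methyl group and a double bond to N1, N1 has no formal charge, and C9 is a neutral ring methylene. C7-C5 is now a double bond, with methyl on C7 and aryl on C5.

Geometries from B3LYP-D3(BJ)/def2-SVP; on them electronic energies in the gas phase, barriers from the separated molecules. Between B3LYP-D3(BJ)/def2-SVP and ωB97M-V/def2-TZVP this step's barrier moves by +3.7 kcal/mol: from 4.4 kcal/mol to 8.1 kcal/mol. In its class, 143 steps computed alike, the same change comes to +2.8 kcal/mol in the median and to between +2.2 kcal/mol and +3.5 kcal/mol in eight of ten: this step lies over the upper end of that span. In eight of ten or more of these steps the class's median, added to the barrier at B3LYP-D3(BJ)/def2-SVP, gave the barrier at ωB97M-V/def2-TZVP to within 0.7 kcal/mol: on a next step of the class computed alike allow for that much. With nothing added this step's barriers at B3LYP-D3(BJ)/def2-SVP and at ωB97M-V/def2-TZVP lie 3.7 kcal/mol apart; adding the median gives 7.2 kcal/mol and leaves 0.9 kcal/mol: outside the allowance. This step is one of the 143 steps counted.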